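Let us begin with what stands on the board. On the nitrile imine `Cl[C:1]#[N+:7][N-:3]c1ccccc1`, C1 carries the chlorine, N3 carries the phenyl group, and N7 is bonded to both of them. On the enol ether `CO[C:5](C)=[CH2:8]`, C5 carries a methyl and a methoxy group, while C8 is a bare methylene end.

Two ends meet two ends, and we can pair them in two ways. In one pairing, C1-C8 forms and N3-C5 forms, as in `Cl[C:1]#[N+:7][N-:3]c1ccccc1.CO[C:5](C)=[CH2:8]>>CO[C@@:5]1(C)[N:3](c2ccccc2)[N:7]=[C:1](Cl)[CH2:8]1`, and the product is `CO[C@:5]1(C)[CH2:8][C:1](Cl)=[N:7][N:3]1c1ccccc1`. This is the substituted carbon at nitrogen path: C5, with its methyl and methoxy groups, ends up on N3. In the other pairing, C1-C5 forms and N3-C8 forms, and the product is `CO[C@@:5]1(C)[CH2:8][N:3](c2ccccc2)[N:7]=[C:1]1Cl`. This is the substituted carbon at carbon path, with C5 on C1. Either way a five-membered ring closes, C5-C8 drops to a single bond, and C1-N7 is drawn as a double bond in the product.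

Which pairing should come with the lower barrier? The forecaster reasoned that the chlorine would make C1 the electrophilic end of the nitrile imine. It reasoned that N3 with its phenyl group would be the nucleophilic end. On the enol ether it expected C8 to be the nucleophilic carbon, and it expected the methoxy oxygen to stabilize C5 as that carbon became electron-deficient. The forecaster argued that pairing C1 with C8 and N3 with C5 would suit the two polarities, and that the rival pairing would be mismatched. The forecaster expected that the substituted carbon at nitrogen path would have the lower barrier, with a clear gap to the other path.

What follows is electronic energy at ωB97M-V/def2-TZVP on geometries from B3LYP-D3(BJ)/def2-SVP in the gas phase, with each barrier counted from the separated molecules, wherever nothing else is named. The blind forecast that the substituted carbon at nitrogen path would have the lower barrier holds: the barrier in electronic energy above the separated molecules at ωB97M-V/def2-TZVP//B3LYP-D3(BJ)/def2-SVP in the gas phase on the substituted carbon at nitrogen path, 3.5 kcal/mol, is lower than that on the substituted carbon at carbon path, 7.6 kcal/mol. On the size of the gap, the blind forecast of 4.0 kcal/mol for the gap by which the substituted carbon at nitrogen path would lie below the other, both barriers taken in electronic energy above the separated molecules at ωB97M-V/def2-TZVP//B3LYP-D3(BJ)/def2-SVP in the gas phase, came out 0.1 kcal/mol too small, which counts as a hit.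

Now we walk each path up to its saddle point. On both paths the reacting atoms form a ring of five atoms at the transition state. Bond orders are Wiberg bond orders in the IAO basis, at B3LYP-D3(BJ)/def2-SVP. We start with the pair C1-C8 and N3-C5. C1-C8 has made 19% of its change in bond order at the transition state of the substituted carbon at nitrogen path, and N3-C5 has made 9% of its change in bond order. Now the other pair of new bonds, C1-C5 and N3-C8. C1-C5 has made 23% of its change in bond order at the transition state of the substituted carbon at carbon path, and N3-C8 has made 22% of its change in bond order.

Back on the energy axis, we put the two saddle points next to each other, and the barrier in electronic energy above the separated molecules at ωB97M-V/def2-TZVP//B3LYP-D3(BJ)/def2-SVP in the gas phase of the substituted carbon at carbon path lies 4.1 kcal/mol above that of the substituted carbon at nitrogen path. The substituted carbon at nitrogen path is favoured over the substituted carbon at carbon path, of the paths computed.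

What sets the two transition states apart? How far have the new bonds come on average? The mean share of their change in bond order that the two forming bonds have made at the transition state of the substituted carbon at carbon path, 23%, is larger than that at the transition state of the substituted carbon at nitrogen path, 14%. And the synchronicity? The synchronicity at the transition state of the substituted carbon at carbon path, 0.96, is larger than that at the transition state of the substituted carbon at nitrogen path, 0.66. As for the place along the path, the transition state is early in both paths.

Next we look at the two five-membered rings as products. The reaction energy in electronic energy between the separate, relaxed molecules of the two sides at ωB97M-V/def2-TZVP//B3LYP-D3(BJ)/def2-SVP in the gas phase on the substituted carbon at nitrogen path, -75.6 kcal/mol, is lower than that on the substituted carbon at carbon path, -71.1 kcal/mol.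

One last pair of barriers belongs on the board. The barrier in electronic energy above the separated molecules at B3LYP-D3(BJ)/def2-SVP in the gas phase on the substituted carbon at nitrogen path, -1.7 kcal/mol, is lower than that on the substituted carbon at carbon path, 2.7 kcal/mol.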